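`c1coc(C/[C:2](=[O+:7]/[O-:6])[CH2:3]c2ccco2)c1`

What is the barrier of this step in two kinds of calculation, and what do I allow for on a next step of its class?

Start with the two bonds that have to change: H3-O6 has to form and H3-C3 has to break, in `c1coc(C/[C:2](=[O+:7]/[O-:6])[CH2:3]c2ccco2)c1>>c1coc(C/[C:2]([O:7][OH:6])=[CH:3]/c2ccco2)c1`. The step drawn here, read from left to right, is a 1,4-shift of a hydrogen from the syn alkyl group of a carbonyl oxide to its end oxygen.

Let us take the reactant slowly. It is a carbonyl oxide: C2 is joined by a double bond to O7, O7 carries the formal plus charge, and O6, bonded to O7 alone, carries the formal minus charge. C2 has two further neighbours. One is C3, a methylene carbon that holds H3, a second hydrogen and a furan ring, attached through the ring carbon next to the ring oxygen. The other is an unlabelled methylene carbon with a furan ring attached in the same way. The atom that moves is H3, and its destination is O6, the end oxygen; the chain of bonds from C3 to O6 runs through C2 and O7.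

The product is a hydroperoxide with a new carbon-carbon double bond. O6 now bears the former H3, and both formal charges are gone. C2-O7 drops to a single bond, and C3-C2 rises to a double bond, which leaves C3 with one hydrogen and its furan ring.

Both barriers are electronic energies in the gas phase, counted from the reactant at its lowest located minimum, on geometries from B3LYP-D3(BJ)/def2-SVP. This step's barrier is 16.7 kcal/mol at B3LYP/def2-SVP and 20.0 kcal/mol at B3LYP-D3(BJ)/def2-SVP: it moves by +3.3 kcal/mol. Eight of ten of the 52 steps of its class computed alike show a move between -0.6 kcal/mol and +1.9 kcal/mol, with a median of +0.2 kcal/mol: this step lies over the upper end of that span. The class's median move is small, +0.2 kcal/mol, so it is the allowance that counts; what carries over to a next step computed alike is the barrier at B3LYP/def2-SVP plus the class's median, with an allowance of 1.7 kcal/mol, as an estimate of the barrier at B3LYP-D3(BJ)/def2-SVP: in the class itself that held for eight of ten or more of the steps. Taken as it is, this step's barrier at B3LYP/def2-SVP misses the one at B3LYP-D3(BJ)/def2-SVP by 3.3 kcal/mol; with the median added it reads 16.9 kcal/mol and misses by 3.1 kcal/mol: outside the allowance. This step belongs to the 52 steps counted.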